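`C[C:2](=[O:5])[N:7](O)[C:6]#N`

The bond that forms is O5-C6 and the bond that breaks is N7-C6, in the step `C[C:2](=[O:5])[N:7](O)[C:6]#N>>C/[C:2]([O:5][C:6]#N)=[N:7]\O`. The class of this step gathers steps that start from one molecule, drawn from two public data sets and recomputed alike, in each of which, as here, a carbon-oxygen bond forms, a carbon-nitrogen bond breaks, a carbon-nitrogen single bond becomes a double bond and a carbon-oxygen double bond becomes a single bond. Of a structure only the changing bonds, and which of them have an atom in common, decide on membership; 10 non-hydrogen atoms is the largest member's size.

What is the starting molecule? It is an open-chain amide. The carbonyl carbon C2 carries a methyl group, the doubly bonded oxygen O5 and the nitrogen N7. N7 has three single bonds: to C2, to the oxygen of a hydroxyl group and to C6. C6 is the carbon of a cyano group, joined by a triple bond to its own nitrogen.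

How do the reacting atoms lie in the drawing? O5 and N7 both stand on C2, and C6 stands on N7. This makes an open chain of four atoms, O5, C2, N7 and C6, whose two ends, O5 and C6, share no bond in the reactant. At the saddle point the reacting atoms form a ring of four atoms.

What is new in the product? C2-N7 rises to a double bond and C2-O5 drops to a single bond. O5 now links C2 to the cyano group, and N7 bears the hydroxyl group and its double bond to C2.

Electronic energies in the gas phase, barriers from the minimum at the reactant end of the path; both levels on geometries from B3LYP-D3(BJ)/def2-SVP. From M06-2X/def2-TZVP to ωB97M-V/def2-TZVP this step's barrier goes from 52.3 kcal/mol to 51.0 kcal/mol: by -1.3 kcal/mol. The 122 steps of its class computed alike show -2.3 kcal/mol in the median for that change, eight of ten between -3.6 kcal/mol and -1.6 kcal/mol: this step lies over the upper end of that span. For a next step computed alike expect the barrier at ωB97M-V/def2-TZVP within 1.3 kcal/mol of its barrier at M06-2X/def2-TZVP plus the class's median: it held in eight of ten or more of these steps. Left as it stands, this step's 52.3 kcal/mol at M06-2X/def2-TZVP lies 1.3 kcal/mol from its barrier at ωB97M-V/def2-TZVP; the sum with the median, 50.0 kcal/mol, is 1.0 kcal/mol off, within the allowance; the allowance is the greater distance from the median to an end of the span, so a step past the end nearer the median may still lie within it. This step is one of the 122 steps counted.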